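Let us begin with the ring of atoms in which the bonds change, and to find it we write the whole reaction on the board: `COC(=O)[C:9]1=[CH:6]C[CH:5]=[CH:7]1.COC(=O)C[CH:1]=[O:8]>>COC(=O)C[C@@H:1]1[C@@H:6]2C[C@@H:5]([CH:7]=[C:9]2C(=O)OC)[O:8]1`.

We read the left side atom by atom. The carbocycle of the left-hand molecule has five members, with double bonds at C6-C9 and C7-C5. An ester group stands on C9, and a methylene group links C6 to C5. The partner is an aldehyde: C1 carries the oxygen O8, and a methylene group joins C1 to a second ester group.

Now the right side. Two new bonds appear, C6-C1 and C5-O8. C1-O8 drops to a single bond. C6-C9 drops to a single bond, C7-C5 drops to a single bond as well, and C9-C7 rises to a double bond. Following these changes around, we pass through C6, C9, C7, C5, O8 and C1, and at the saddle point these six reacting atoms form the ring we were looking for. The calculation labels this saddle point exo.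

As drawn, from left to right, this step is a hetero-Diels-Alder reaction of a diene with a heterodienophile.

The saddle point and the minima on both sides are optimised at B3LYP-D3(BJ)/def2-SVP, and every other level is a single point on those geometries. How high does this saddle point stand above the separated molecules? How far does that figure differ from level to level? And what happens to the reaction energy?

Here the level is B3LYP-D3(BJ)/def2-SVP in the gas phase, energies are told in electronic energy and a barrier is measured from the separated molecules, save where something else is named. We take the differences from this reference level before any barrier, starting with the level that shares its basis set. In the calculation, with B3LYP-D3(BJ)/def2-SVP as the reference, B3LYP/def2-SVP//B3LYP-D3(BJ)/def2-SVP gives a barrier, counted from the separated molecules, that is 9.4 kcal/mol higher, in electronic energy in the gas phase.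

Next we change the basis set alone. Here, with B3LYP-D3(BJ)/def2-SVP as the reference, B3LYP-D3(BJ)/def2-TZVP//B3LYP-D3(BJ)/def2-SVP gives a barrier, counted from the separated molecules, that is 4.9 kcal/mol higher, in electronic energy in the gas phase.

The last level in our row puts another functional on that same basis set. For this one, with B3LYP-D3(BJ)/def2-SVP as the reference, M06-2X/def2-TZVP//B3LYP-D3(BJ)/def2-SVP gives a barrier, counted from the separated molecules, that is 6.5 kcal/mol higher, in electronic energy in the gas phase.

With those differences on the board, we write down the barriers in the same order, and the reference goes at the head of the column. Its entry is a barrier that comes to 15.1 kcal/mol above the separated molecules, in electronic energy at B3LYP-D3(BJ)/def2-SVP in the gas phase. The next line holds a barrier that comes to 24.5 kcal/mol above the separated molecules, in electronic energy at B3LYP/def2-SVP//B3LYP-D3(BJ)/def2-SVP in the gas phase. Beneath it stands a barrier that comes to 20.0 kcal/mol above the separated molecules, in electronic energy at B3LYP-D3(BJ)/def2-TZVP//B3LYP-D3(BJ)/def2-SVP in the gas phase. The column closes with a barrier that comes to 21.6 kcal/mol above the separated molecules, in electronic energy at M06-2X/def2-TZVP//B3LYP-D3(BJ)/def2-SVP in the gas phase.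

Now we turn to the two ends of the path, the separated reactants and the product, and keep the same order of levels. The reference level gives a -11.8 kcal/mol reaction energy between the separate, relaxed molecules of the two sides, in electronic energy at B3LYP-D3(BJ)/def2-SVP in the gas phase. The next line carries a -3.9 kcal/mol reaction energy between the separate, relaxed molecules of the two sides, in electronic energy at B3LYP/def2-SVP//B3LYP-D3(BJ)/def2-SVP in the gas phase. Beneath it we write a -5.5 kcal/mol reaction energy between the separate, relaxed molecules of the two sides, in electronic energy at B3LYP-D3(BJ)/def2-TZVP//B3LYP-D3(BJ)/def2-SVP in the gas phase. The final entry is a -12.2 kcal/mol reaction energy between the separate, relaxed molecules of the two sides, in electronic energy at M06-2X/def2-TZVP//B3LYP-D3(BJ)/def2-SVP in the gas phase.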